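The forecaster could see the drawn structures and the bonds that change, and it could see no number from the calculation. The reaction in front of it is `O=c1o[cH:4][cH:8][cH:3][cH:5]1.C[N:6](C)/[CH:7]=[CH:10]/C=O>>C[N:6](C)[C@H:7]1[C@H:4]2OC(=O)[C@H:5]([CH:3]=[CH:8]2)[C@@H:10]1C=O`.

As drawn, from left to right, this step is a Diels-Alder reaction of a 2-pyrone with an alkene.

Partner A is `O=c1[cH:5][cH:3][cH:8][cH:4]o1`, which bears C3, C4, C5 and C8, and partner B is `C[N:6](C)/[CH:7]=[CH:10]/C=O`, which bears N6, C7 and C10. The ring of partner A has six atoms, five carbons and one oxygen. C4 is bonded to the ring oxygen, C5 is bonded to the ring carbonyl carbon, and C8 and C3 link these two ends. In partner B, C7 carries the dimethylamino group and C10 carries the aldehyde group. Two bonds form, C5-C10 and C4-C7. C10-C7, C8-C4 and C5-C3 each drop to a single bond, and C3-C8 rises to a double bond.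

What should the barrier be? The forecaster reasoned that C10 should be the rich end of partner B and C7 the poor end. It mistakenly thought the ring oxygen should enrich C4 and the carbonyl group should deplete C5, when in fact the ring oxygen enriches C5 and the carbonyl group depletes C4. From that mistaken premise, the forecaster concluded that rich should meet poor at both contacts, which should ease the climb. It expected both partners to pay for lost conjugation, and it expected the frozen pair to pay in entropy. The forecaster judged that this balance should fix the height of the barrier.

What should the new bonds look like at the transition state? On the same mistaken premise, the forecaster reasoned that C5-C10 should be the shorter contact because the strongest pairing would sit there. It expected C4-C7 to trail as the longer one. The forecaster judged that the two bonds on average should make the transition state central.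

Take the bond between C5 and C10, where the path offers C5-C10 at 1.57 Å at the product end of the path and C5-C10 at 2.11 Å at the transition state. The forecast of 2.05 Å for C5-C10 came out 0.06 Å too short, which counts as a hit.

Turn now to C4 and C7, where the optimised structures have C4-C7 at 1.56 Å at the product end of the path and C4-C7 at 2.08 Å at the transition state. The forecast of 2.65 Å for C4-C7 came out 0.57 Å too long.

How far have the two bonds come? Bond orders are Wiberg bond orders in the IAO basis and charges are IAO charges, at B3LYP-D3(BJ)/def2-SVP. The calculation assigns a bond order of 0.46 for C5-C10 at the transition state and a bond order of 0.46 for C4-C7. On average the two forming bonds stand at 49% of their change in bond order. The blind forecast that the transition state would be central holds: this is a central transition state.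

How do the two bonds relate? C4-C7 and C5-C10 are about equally far along at the transition state, with a synchronicity of 1.00 at the transition state. The path runs in one stage.

What has become of the remaining bonds? The ring of partner A shows a bond order of 1.55 for C3-C8 at the transition state, a bond order of 1.26 for C5-C3 and a bond order of 1.29 for C8-C4. Partner B shows a bond order of 1.21 for C10-C7 and a bond order of 1.17 for N6-C7.

Which way does charge pass between the partners? The gap from the HOMO of partner B to the LUMO of partner A at B3LYP-D3(BJ)/def2-SVP, 3.9 eV, is smaller than the gap from the HOMO of partner A to the LUMO of partner B at B3LYP-D3(BJ)/def2-SVP, 5.9 eV, and partner B has given up 0.09 e of charge at the transition state.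

What does the step cost? What follows is free energy (low modes after Grimme, 1 M) at ωB97M-V/def2-TZVP on geometries from B3LYP-D3(BJ)/def2-SVP in the gas phase wherever nothing else is named, with each barrier counted from the complex of the two partners. Bending the partners into place and letting them interact make up the first account: the 33.4 kcal/mol of electronic energy to distort partner A, the 20.3 kcal/mol of electronic energy to distort partner B and the electronic interaction energy of -30.9 kcal/mol between them add up to the barrier of 22.8 kcal/mol in electronic energy above the separated molecules at B3LYP-D3(BJ)/def2-SVP in the gas phase. The two ends of the path are separated by a -0.8 kcal/mol reaction energy in free energy (low modes after Grimme, 1 M) between the minima at the two ends of the path at ωB97M-V/def2-TZVP//B3LYP-D3(BJ)/def2-SVP in the gas phase. For the height of the step, the calculation gives a barrier in free energy (low modes after Grimme, 1 M) above the complex of the two partners at ωB97M-V/def2-TZVP//B3LYP-D3(BJ)/def2-SVP in the gas phase that comes to 37.5 kcal/mol. The blind forecast of 23.0 kcal/mol for the barrier in free energy (low modes after Grimme, 1 M) above the complex of the two partners at ωB97M-V/def2-TZVP//B3LYP-D3(BJ)/def2-SVP in the gas phase came out 14.5 kcal/mol too low.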